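Notes to self on the ethynyl swap between an amine and an imine. Start with what sits where. The small partner is `C=N`, labelled `[NH:6]=[CH2:5]`: C5 is a methylene carbon double-bonded to N6, and N6 carries one hydrogen. The other partner is `C#CC(C)N`, labelled `C#[C:9][CH:7](C)[NH2:8]`: C7 is a carbon bearing a methyl group, the amino nitrogen N8 and the alkyne carbon C9, which is the inner end of a terminal ethynyl group. H8 is one of the hydrogens on N8. The products are `[H]/N=C\C` and `C#CCN`.

Reading the two sides against each other gives the bond list. C5-C9 forms and N6-H8 forms. C9-C7 breaks and H8-N8 breaks. C7-N8 rises to a double bond, and C5-N6 drops to a single bond. The ethynyl group and the hydrogen both move from one partner to the other, and the reacting atoms C5, N6, H8, N8, C7 and C9 make a ring of six atoms at the transition state.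

Questions to carry along the path. Where do the atoms stand at the reactant end of the stretch in which the bonds change? Where does the transition state lie? How high is the barrier? Does the carbon transfer run evenly, or does one of its two bonds change ahead of the other? And what about the two bonds to H8?

Two conventions to fix once: energies are given in electronic energy at B3LYP-D3(BJ)/def2-SVP in the gas phase, unless something else is named, and a barrier is counted from the complex of the two partners; and bond orders are Wiberg bond orders in the IAO basis.

Reactant end: look at the two contacts between the partners and at the two bonds still intact in the amine. 1% into the stretch of the path in which the bonds change, the electronic energy at B3LYP-D3(BJ)/def2-SVP in the gas phase stands at 18.2 kcal/mol above the complex of the two partners; C5-C9 is 2.31 Å long (bond order 0.10), N6-H8 is 1.83 Å long (0.09), C9-C7 is 1.50 Å long (0.98), H8-N8 is 1.03 Å long (0.83).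

Next, the location of the top. In the calculation, the transition state comes at 49% of the stretch of the path in which the bonds change, and judged by how far the bond changes have come, the transition state is central. Its height comes out as a barrier of 46.7 kcal/mol in electronic energy above the complex of the two partners at B3LYP-D3(BJ)/def2-SVP in the gas phase. A single point on the same geometry gives a barrier of 58.4 kcal/mol in electronic energy above the complex of the two partners at ωB97M-V/def2-TZVP//B3LYP-D3(BJ)/def2-SVP in the gas phase.

Now the sequence question for the ethynyl carbon, which has to trade C7 for C5. Along the path C9-C7 lags behind C5-C9. For the hydrogen, along the path H8-N8 and N6-H8 change together. As for the overall form, the path has a single stage.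

Last stop is the product end. Things to check there are the same four distances, now with the ethynyl group and H8 on the former imine. 96% into the stretch of the path in which the bonds change, the electronic energy at B3LYP-D3(BJ)/def2-SVP in the gas phase stands at 13.7 kcal/mol above the complex of the two partners; C5-C9 is 1.50 Å long (bond order 1.00), N6-H8 is 1.02 Å long (0.83), C9-C7 is 2.34 Å long (0.09), H8-N8 is 1.81 Å long (0.09).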